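`CO[C:8]1=[C:9]([Si](C)(C)C)[CH2:6][CH2:3]1`

Which groups sit on the reacting atoms? The methoxy group is on C8 and the trimethylsilyl group is on C9, the two ring carbons joined by the double bond. C6 and C3 are methylene carbons. The drawn ring holds four carbons. The step as drawn is `CO[C:8]1=[C:9]([Si](C)(C)C)[CH2:6][CH2:3]1>>CO[C:8]([C:9]([Si](C)(C)C)=[CH2:6])=[CH2:3]`.

As drawn, from left to right, this step is an electrocyclic ring opening of a cyclobutene.

What must change in the drawing? C6-C3 breaks, C6-C9 rises to a double bond, C8-C3 rises to a double bond, and C9-C8 drops to a single bond.

What should the groups do to the energy? The forecaster reasoned that groups on C8 and C9 would reach the barrier only through the pi system. It expected the methoxy group to nudge the barrier slightly downward. The forecaster reasoned that release of the four-membered ring would drive the reaction downhill. It also reasoned that the two neighbouring groups would twist the open diene and give back a little of that gain.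

A number needs a footing before it can be trusted: here the level is ωB97M-V/def2-TZVP//B3LYP-D3(BJ)/def2-SVP in the gas phase, energies are told in electronic energy and a barrier is measured from the reactant at its lowest located minimum, save where something else is named.

How high is the saddle point, then? The calculation finds a 38.8 kcal/mol barrier above the reactant at its lowest located minimum, in electronic energy at ωB97M-V/def2-TZVP//B3LYP-D3(BJ)/def2-SVP in the gas phase. The blind forecast of 33.0 kcal/mol for the barrier in electronic energy above the reactant at its lowest located minimum at ωB97M-V/def2-TZVP//B3LYP-D3(BJ)/def2-SVP in the gas phase proved 5.8 kcal/mol too low.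

Is the bare electronic energy the right quantity to ask for? Zero-point motion is the next thing to include, and with it the computed value is a 36.7 kcal/mol barrier above the reactant at its lowest located minimum, in electronic energy with zero-point energy at ωB97M-V/def2-TZVP//B3LYP-D3(BJ)/def2-SVP in the gas phase.

The enthalpy of activation is the enthalpy of the saddle point minus that of the reactant at the same temperature. This quantity comes out as a 36.8 kcal/mol barrier above the reactant at its lowest located minimum, in enthalpy at ωB97M-V/def2-TZVP//B3LYP-D3(BJ)/def2-SVP in the gas phase.

What about free energy? The harmonic treatment yields a 37.0 kcal/mol barrier above the reactant at its lowest located minimum, in free energy (harmonic, 1 atm) at ωB97M-V/def2-TZVP//B3LYP-D3(BJ)/def2-SVP in the gas phase. Treating the low modes separately yields a 36.9 kcal/mol barrier above the reactant at its lowest located minimum, in free energy (low modes after Grimme, 1 atm) at ωB97M-V/def2-TZVP//B3LYP-D3(BJ)/def2-SVP in the gas phase.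

Does the standard state matter? For the harmonic treatment, the other standard state gives a 37.0 kcal/mol barrier above the reactant at its lowest located minimum, in free energy (harmonic, 1 M) at ωB97M-V/def2-TZVP//B3LYP-D3(BJ)/def2-SVP in the gas phase. For the low-mode treatment, it gives a 36.9 kcal/mol barrier above the reactant at its lowest located minimum, in free energy (low modes after Grimme, 1 M) at ωB97M-V/def2-TZVP//B3LYP-D3(BJ)/def2-SVP in the gas phase.

From where is all this counted? So far the zero has been the reactant at its lowest located minimum. The path itself starts from a minimum of its own. Counted from there, the saddle point stands at a 37.6 kcal/mol barrier above the minimum at the reactant end of the path, in electronic energy at ωB97M-V/def2-TZVP//B3LYP-D3(BJ)/def2-SVP in the gas phase.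

Where does the step lead?

The step shows a reaction energy that comes to -4.2 kcal/mol between the reactant and the product, each at its lowest located minimum, in electronic energy at ωB97M-V/def2-TZVP//B3LYP-D3(BJ)/def2-SVP in the gas phase.

The blind forecast of -12.0 kcal/mol for the reaction energy in electronic energy between the reactant and the product, each at its lowest located minimum at ωB97M-V/def2-TZVP//B3LYP-D3(BJ)/def2-SVP in the gas phase proved 7.8 kcal/mol too low.

The path has a reaction energy that comes to -5.4 kcal/mol between the minima at the two ends of the path, in electronic energy at ωB97M-V/def2-TZVP//B3LYP-D3(BJ)/def2-SVP in the gas phase.

The geometry shows a reaction energy that comes to -7.2 kcal/mol between the minima at the two ends of the path, in electronic energy at B3LYP-D3(BJ)/def2-SVP in the gas phase.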